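`CO[C:6](C)=[C:2]=O.CC(F)=[C:4]=[O:5]`

A methoxy group and a methyl group sit on C6 of `CO[C:6](C)=[C:2]=O`, and C6 is doubly bonded to C2, which is in turn doubly bonded to an oxygen atom. This molecule is a ketene, with C2 as its central carbon and C6 as its disubstituted end. The other molecule, `CC(F)=[C:4]=[O:5]`, is a ketene as well: C4 is its central carbon, doubly bonded on one side to O5 and on the other to a carbon that holds a fluorine atom and a methyl group. Neither C2 nor C4 carries a substituent of its own, and the groups nearest to C4 stand one atom away, on that fluorine-bearing carbon.

The change as drawn is `CO[C:6](C)=[C:2]=O.CC(F)=[C:4]=[O:5]>>CO[C@:6]1(C)[C:2](=O)[O:5]/[C:4]1=C(\C)F`. Two bonds form, and both join the two molecules: C6-C4 forms between the methoxy-bearing carbon and the central carbon of the fluorinated ketene, and C2-O5 forms between the central carbon of the methoxy ketene and the oxygen of the fluorinated one. In the same step, C6-C2 drops to a single bond and C4-O5 drops to a single bond.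

The product `CO[C@:6]1(C)[C:2](=O)[O:5]/[C:4]1=C(\C)F` holds a four-membered ring. Its ring atoms run C6, C2, O5, C4 and back to C6. The methoxy and methyl groups remain on C6, now a ring carbon with four single bonds. C2 keeps its doubly bonded oxygen and, through O5, forms part of a cyclic ester. C4 keeps a double bond to the carbon outside the ring, and the fluorine atom and the second methyl group remain on that carbon. What these drawings show is connectivity and stereochemistry alone.

37 reactions that we have computed ourselves make up a card of this reaction's class: each, as drawn, a [2+2] cycloaddition of two ketenes to a 4-alkylidene beta-lactone (the diketene type), each with a path that joins its two ends; all of them pair two disubstituted ketenes. A barrier counts from the separated molecules; all energies are electronic, at ωB97M-V/def2-TZVP//B3LYP-D3(BJ)/def2-SVP in the gas phase. From 12.7 kcal/mol to 23.3 kcal/mol run the middle eight tenths of the card's barriers; the median of all is 16.9 kcal/mol. As an estimate for a member left out, the median of the others has a mean absolute error of 3.6 kcal/mol; for 38% of the members it lies within two kcal/mol. The card's estimate for this reaction, made without it, comes to 17.0 kcal/mol. Computed for this reaction itself, the barrier is 6.8 kcal/mol. This barrier lies under the lower end of the span in which eight of ten of the card's barriers lie. The estimate came out 10.2 kcal/mol too high, a miss larger than the card's mean error of 3.6 kcal/mol. At the saddle point, for C6-C4 eight of ten of the card's reactions have 1.76 Å to 2.11 Å, the card estimates 1.99 Å, and the calculation gives 2.05 Å; for C2-O5 eight of ten of the card's reactions have 2.18 Å to 2.48 Å, the card estimates 2.35 Å, and the calculation gives 2.44 Å. The saddle point is early, judged by how far the bond changes have come.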